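The forecaster had the drawn structures, the list of bonds that change, the level of theory and the medium to work from; it saw no energy, no distance and no charge. What it could look at is this: `CC[C@:4](C)([C:6]#[CH:1])[OH:2]>>CC[C:4](C)=[C:6]=[CH:1][OH:2]`.

On the left, C4 carries four groups: a methyl group, an ethyl group, the hydroxyl oxygen O2 and the alkyne carbon C6. C6 is triple-bonded to the terminal carbon C1. On the right, O2 sits on C1, and C4, C6 and C1 stand in a row joined by two double bonds. So C4-O2 breaks and O2-C1 forms, while C4-C6 rises to a double bond and C6-C1 goes from triple to double as drawn. No second reagent appears, and the hydrogen stays on O2. O2, C4, C6 and C1 are the reacting atoms, and the ring they form at the transition state has four atoms.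

The forecaster reasoned that the oxygen should have to cross from C4 to C1 with no catalyst to help it. It thought the C4-O2 bond would be strong. It argued that the oxygen could reach C1 only through partial heterolysis of that bond. It expected C4 to take on carbocation character with support from its two alkyl groups. The forecaster judged that the tertiary centre should help, but it thought the four-centre arrangement and the forbidden nature of the shift would work against the step. The forecaster guessed a figure for the barrier from that balance.

For the transition state, the forecaster reasoned that the product should be somewhat less stable than the reactant, so the transition state should lie roughly midway. It expected both partial carbon-oxygen bonds to be long. It expected C4-O2 to be slightly the longer of the two, since it thought the tertiary carbon would release oxygen easily and C1 would be a poor acceptor. The forecaster judged the transition state central.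

Now the climb itself. Barriers are counted from the minimum at the reactant end of the path; unless something else is named they are given in electronic energy, in the gas phase, at M06-2X/def2-TZVP//B3LYP-D3(BJ)/def2-SVP. For this molecule the calculation gives a barrier of 68.6 kcal/mol in electronic energy above the minimum at the reactant end of the path at M06-2X/def2-TZVP//B3LYP-D3(BJ)/def2-SVP in the gas phase. The blind forecast of 55.0 kcal/mol for the barrier in electronic energy above the minimum at the reactant end of the path at M06-2X/def2-TZVP//B3LYP-D3(BJ)/def2-SVP in the gas phase came out 13.6 kcal/mol too low. The overall balance of the step is a -0.6 kcal/mol reaction energy in electronic energy between the minima at the two ends of the path at M06-2X/def2-TZVP//B3LYP-D3(BJ)/def2-SVP in the gas phase. The path runs in one stage.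

Next come the two carbon-oxygen bonds. The bond that must break comes with a C4-O2 distance of 1.43 Å at the reactant end of the path. The calculation then has a C4-O2 distance of 1.74 Å at the transition state. The forecast of 2.02 Å for C4-O2 came out 0.28 Å too long. The new bond, for its part, comes with an O2-C1 distance of 1.37 Å at the product end of the path. The optimised structure has an O2-C1 distance of 1.75 Å at the transition state. The forecast of 1.92 Å for O2-C1 came out 0.17 Å too long. O2-C1 at the transition state, 1.75 Å, and C4-O2, 1.74 Å, are about the same.

How far has the bonding moved at the top of the climb? Bond orders are Wiberg bond orders in the IAO basis and charges are IAO charges, at B3LYP-D3(BJ)/def2-SVP. The two carbon-oxygen bonds carry a bond order of 0.55 for O2-C1 at the transition state and a bond order of 0.59 for C4-O2. The carbon chain carries a bond order of 2.13 for C6-C1 and a bond order of 1.10 for C4-C6. O2-C1 has covered 51% of the way to its product bond order, and C4-O2 has covered 38% of the way to its product bond order. On average the two forming and breaking bonds stand at 44% of their change in bond order. The blind forecast that the transition state would be central holds: the transition state is central.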